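`O=[C:4]1[CH:1]=[C:7](c2ccncc2)[C@@H:6]1Cl`

Start with the four-membered ring as drawn and walk round it. C4 carries the carbonyl oxygen and is bonded to C6, which bears a chlorine and a hydrogen. C6 is bonded to C7, and C7 carries a pyridine ring, attached through the ring carbon opposite the nitrogen. C7 is double-bonded to C1, which bears one hydrogen and is bonded to C4 as well. What becomes of this ring? Here is the step as drawn: `O=[C:4]1[CH:1]=[C:7](c2ccncc2)[C@@H:6]1Cl>>O=[C:4]=[CH:1]/[C:7](c1ccncc1)=[CH:6]\Cl`. The step drawn here, read from left to right, is an electrocyclic ring opening of a cyclobutenone to a vinylketene.

Now read the two sides against each other. C4-C6 breaks, and the ring opens. C4-C1 rises to a double bond, which gives the ketene end. C7-C6 rises to a double bond as well, and C1-C7 drops to a single bond. The chlorine stays on C6 and the pyridine ring stays on C7.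

Where do the energies come from? The saddle point and the minima on both sides were optimised at B3LYP-D3(BJ)/def2-SVP, and every other level here is a single point on those geometries. So you have two questions. How high is the barrier at the geometry's own level, and what do the other levels give for it?

Unless something else is named, an energy here is an electronic energy at B3LYP-D3(BJ)/def2-SVP in the gas phase, and a barrier is counted from the reactant at its lowest located minimum. With that settled, the calculation arrives at a barrier in electronic energy above the reactant at its lowest located minimum at B3LYP-D3(BJ)/def2-SVP in the gas phase that comes to 32.4 kcal/mol. Change the basis set and you have a barrier in electronic energy above the reactant at its lowest located minimum at B3LYP-D3(BJ)/def2-TZVP//B3LYP-D3(BJ)/def2-SVP in the gas phase that comes to 30.4 kcal/mol. Now take a second functional: on those geometries it gives a barrier in electronic energy above the reactant at its lowest located minimum at M06-2X/6-31G(d)//B3LYP-D3(BJ)/def2-SVP in the gas phase that comes to 35.6 kcal/mol. Its other basis set brings a barrier in electronic energy above the reactant at its lowest located minimum at M06-2X/def2-TZVP//B3LYP-D3(BJ)/def2-SVP in the gas phase that comes to 34.0 kcal/mol. Two levels remain. One of them shows a barrier in electronic energy above the reactant at its lowest located minimum at ωB97X-D/def2-SVP//B3LYP-D3(BJ)/def2-SVP in the gas phase that comes to 37.3 kcal/mol, and the other shows a barrier in electronic energy above the reactant at its lowest located minimum at ωB97M-V/def2-TZVP//B3LYP-D3(BJ)/def2-SVP in the gas phase that comes to 34.5 kcal/mol.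

Now the reaction energies, from the closed ring to the open chain. Your starting point is a -2.4 kcal/mol reaction energy in electronic energy between the separate, relaxed molecules of the two sides at B3LYP-D3(BJ)/def2-SVP in the gas phase. Beside it stands a -3.8 kcal/mol reaction energy in electronic energy between the separate, relaxed molecules of the two sides at B3LYP-D3(BJ)/def2-TZVP//B3LYP-D3(BJ)/def2-SVP in the gas phase. The next pair of levels has a 0.2 kcal/mol reaction energy in electronic energy between the separate, relaxed molecules of the two sides at M06-2X/6-31G(d)//B3LYP-D3(BJ)/def2-SVP in the gas phase and a -3.0 kcal/mol reaction energy in electronic energy between the separate, relaxed molecules of the two sides at M06-2X/def2-TZVP//B3LYP-D3(BJ)/def2-SVP in the gas phase. The remaining pair has a 1.4 kcal/mol reaction energy in electronic energy between the separate, relaxed molecules of the two sides at ωB97X-D/def2-SVP//B3LYP-D3(BJ)/def2-SVP in the gas phase and a -0.8 kcal/mol reaction energy in electronic energy between the separate, relaxed molecules of the two sides at ωB97M-V/def2-TZVP//B3LYP-D3(BJ)/def2-SVP in the gas phase.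

How far apart are the barriers, level by level? Take them in the same order. To begin, set against B3LYP-D3(BJ)/def2-SVP, B3LYP-D3(BJ)/def2-TZVP//B3LYP-D3(BJ)/def2-SVP lowers the barrier, counted from the reactant at its lowest located minimum, by 2.0 kcal/mol, both in electronic energy in the gas phase. Turning to the second pair, set against B3LYP-D3(BJ)/def2-SVP, M06-2X/6-31G(d)//B3LYP-D3(BJ)/def2-SVP raises the barrier, counted from the reactant at its lowest located minimum, by 3.2 kcal/mol, both in electronic energy in the gas phase. Within that pair, set against B3LYP-D3(BJ)/def2-SVP, M06-2X/def2-TZVP//B3LYP-D3(BJ)/def2-SVP raises the barrier, counted from the reactant at its lowest located minimum, by 1.6 kcal/mol, both in electronic energy in the gas phase. For the remaining pair, set against B3LYP-D3(BJ)/def2-SVP, ωB97X-D/def2-SVP//B3LYP-D3(BJ)/def2-SVP raises the barrier, counted from the reactant at its lowest located minimum, by 4.9 kcal/mol, both in electronic energy in the gas phase. Finally, set against B3LYP-D3(BJ)/def2-SVP, ωB97M-V/def2-TZVP//B3LYP-D3(BJ)/def2-SVP raises the barrier, counted from the reactant at its lowest located minimum, by 2.1 kcal/mol, both in electronic energy in the gas phase.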